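The bonds to be made and broken in `FC(F)(F)c1cccc(CC[S@H+:9][SiH2-:1])c1>>FC(F)(F)c1cccc(CC[S:9][SiH3:1])c1` are Si1-H9, which forms, and S9-H9, which breaks. On the left, S9 carries a formal positive charge and three neighbours: H9, Si1 and the methylene end of the two-carbon chain that leads to the benzene ring. Si1 carries a formal negative charge and, besides S9, two hydrogens. On the right, both formal charges are gone: S9 has two neighbours, and Si1 holds three hydrogens, one of them the former H9. Si1 and S9 are joined by a bond drawn single on both sides, and the chain, the ring and the trifluoromethyl group are drawn alike throughout. One hydrogen thus changes its place between two atoms that remain bonded to each other. The step drawn here, read from left to right, is a shift of a hydrogen from sulfur to silicon in the Lewis adduct of a silylene with a single thiol molecule, the second half of the insertion into the S-H bond, computed in the gas phase.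

The saddle point and the minima on both sides were optimised at B3LYP-D3(BJ)/def2-SVP in the gas phase. How high is the saddle point that H9 has to pass, what separates the two ends of the step in energy, and how far do those numbers differ from level to level? For the energies that open these questions, unless something else is named, an energy here is an electronic energy at B3LYP-D3(BJ)/def2-SVP in the gas phase and a barrier is counted from the reactant at its lowest located minimum. The passage of H9 from S9 to Si1 has, in the calculation, a barrier of 17.0 kcal/mol at B3LYP-D3(BJ)/def2-SVP in the gas phase, in electronic energy, above the reactant at its lowest located minimum. Between the two ends of the step stands a -42.8 kcal/mol reaction energy at B3LYP-D3(BJ)/def2-SVP in the gas phase, in electronic energy, between the reactant and the product, each at its lowest located minimum.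

Applied as a single point to the structures already found, the next level yields a barrier of 19.5 kcal/mol at B3LYP-D3(BJ)/6-31G(d)//B3LYP-D3(BJ)/def2-SVP in the gas phase, in electronic energy, above the reactant at its lowest located minimum. In electronic energy in the gas phase, the change from B3LYP-D3(BJ)/def2-SVP to B3LYP-D3(BJ)/6-31G(d)//B3LYP-D3(BJ)/def2-SVP raises the barrier, counted from the reactant at its lowest located minimum, by 2.5 kcal/mol. For the two ends of the step, the same single point assigns a -43.9 kcal/mol reaction energy at B3LYP-D3(BJ)/6-31G(d)//B3LYP-D3(BJ)/def2-SVP in the gas phase, in electronic energy, between the reactant and the product, each at its lowest located minimum.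

Again as a single point on those structures, the remaining level comes, for the passage of H9, to a barrier of 18.8 kcal/mol at ωB97X-D/6-311+G(d,p)//B3LYP-D3(BJ)/def2-SVP in the gas phase, in electronic energy, above the reactant at its lowest located minimum. In electronic energy in the gas phase, the change from B3LYP-D3(BJ)/def2-SVP to ωB97X-D/6-311+G(d,p)//B3LYP-D3(BJ)/def2-SVP raises the barrier, counted from the reactant at its lowest located minimum, by 1.8 kcal/mol. The two ends of the step are separated by a -45.7 kcal/mol reaction energy at ωB97X-D/6-311+G(d,p)//B3LYP-D3(BJ)/def2-SVP in the gas phase, in electronic energy, between the reactant and the product, each at its lowest located minimum.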